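In `CO[C@H:5]([C:1]#[CH:9])[O:3][CH:7]=[CH2:6]` the carbon C5 bears four different things: a methoxy group, a hydrogen, the alkyne carbon C1 and the oxygen O3. On the far side of O3 stands a vinyl group, C7 joined to the terminal methylene C6. The alkyne ends in C9, which carries a hydrogen.

Which bonds must change to reach `CO[CH:5]=[C:1]=[CH:9][CH2:6][CH:7]=[O:3]`? C6-C9 forms and O3-C5 breaks. C7-O3 rises to a double bond, giving an aldehyde, and C5-C1 rises to a double bond. C6-C7 drops to a single bond, and C1-C9 drops to a double bond, which leaves an allene across C5, C1 and C9. At the saddle point the reacting atoms form a ring of six atoms. The methoxy group stays on C5 throughout and lies outside that ring.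

How high is the saddle point, and in which sense of the word barrier? A convention comes before any number: what follows is electronic energy at ωB97M-V/def2-TZVP on geometries from B3LYP-D3(BJ)/def2-SVP in the gas phase wherever nothing else is named, with each barrier counted from the reactant at its lowest located minimum. On that footing the rearrangement has a barrier in electronic energy above the reactant at its lowest located minimum at ωB97M-V/def2-TZVP//B3LYP-D3(BJ)/def2-SVP in the gas phase that comes to 27.5 kcal/mol.

What does the vibrational ground state do to this value? Here going from electronic energy to electronic energy with zero-point energy at B3LYP-D3(BJ)/def2-SVP in the gas phase lowers the barrier, counted from the reactant at its lowest located minimum, by 1.1 kcal/mol. The step then shows a barrier in electronic energy with zero-point energy above the reactant at its lowest located minimum at ωB97M-V/def2-TZVP//B3LYP-D3(BJ)/def2-SVP in the gas phase that comes to 26.5 kcal/mol.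

What follows with the thermal terms? For the enthalpy, going from electronic energy to enthalpy at B3LYP-D3(BJ)/def2-SVP in the gas phase lowers the barrier, counted from the reactant at its lowest located minimum, by 1.6 kcal/mol. The computed result is a barrier in enthalpy above the reactant at its lowest located minimum at ωB97M-V/def2-TZVP//B3LYP-D3(BJ)/def2-SVP in the gas phase that comes to 26.0 kcal/mol.

The free energy of activation is the difference in free energy between the saddle point and the reactant, with both the thermal and the entropic contributions of each counted in. For this rearrangement the calculation finds a barrier in free energy (harmonic, 1 atm) above the reactant at its lowest located minimum at ωB97M-V/def2-TZVP//B3LYP-D3(BJ)/def2-SVP in the gas phase that comes to 27.8 kcal/mol. Seen as a correction, going from electronic energy to free energy (harmonic, 1 atm) at B3LYP-D3(BJ)/def2-SVP in the gas phase moves the barrier, counted from the reactant at its lowest located minimum, by 0.3 kcal/mol, which counts as about the same.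

Does the treatment of the low modes matter? With that treatment the step has a barrier in free energy (low modes after Grimme, 1 atm) above the reactant at its lowest located minimum at ωB97M-V/def2-TZVP//B3LYP-D3(BJ)/def2-SVP in the gas phase that comes to 27.3 kcal/mol.

And the standard state? One molecule turns into one molecule. The harmonic value is a barrier in free energy (harmonic, 1 M) above the reactant at its lowest located minimum at ωB97M-V/def2-TZVP//B3LYP-D3(BJ)/def2-SVP in the gas phase that comes to 27.8 kcal/mol, and beside it stands a barrier in free energy (low modes after Grimme, 1 M) above the reactant at its lowest located minimum at ωB97M-V/def2-TZVP//B3LYP-D3(BJ)/def2-SVP in the gas phase that comes to 27.3 kcal/mol.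

What do other levels of theory give for the same structures? Side by side, on the geometries optimised at B3LYP-D3(BJ)/def2-SVP, the saddle point's and those of the minima on both sides, the barrier in electronic energy above the reactant at its lowest located minimum in the gas phase comes to 22.0 kcal/mol at B3LYP-D3(BJ)/def2-SVP, 23.9 kcal/mol at PBE0-D3(BJ)/def2-SVP, 28.0 kcal/mol at ωB97X-D/def2-SVP and 27.5 kcal/mol at ωB97M-V/def2-TZVP. For one of them, set against B3LYP-D3(BJ)/def2-SVP, PBE0-D3(BJ)/def2-SVP//B3LYP-D3(BJ)/def2-SVP raises the barrier, counted from the reactant at its lowest located minimum, by 1.9 kcal/mol, both in electronic energy in the gas phase. For another, set against B3LYP-D3(BJ)/def2-SVP, ωB97X-D/def2-SVP//B3LYP-D3(BJ)/def2-SVP raises the barrier, counted from the reactant at its lowest located minimum, by 6.0 kcal/mol, both in electronic energy in the gas phase.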